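`Br[c:6]1o[cH:1][cH:2][cH:5]1.O=C1C=CC(=O)[CH:4]=[C:7]1Br`

The ring of reacting atoms at the saddle point holds six atoms, C6, C5, C2 and C1 from one molecule and C4 and C7 from the other, in the reaction `Br[c:6]1o[cH:1][cH:2][cH:5]1.O=C1C=CC(=O)[CH:4]=[C:7]1Br>>O=C1C=CC(=O)[C@H:4]2[C@:6]3(Br)O[C@@H:1]([CH:2]=[CH:5]3)[C@@:7]12Br`. As drawn, from left to right, this step is a Diels-Alder reaction. The five-membered ring of `Br[c:6]1[cH:5][cH:2][cH:1]o1` carries bromine on C6, and its oxygen joins C6 to C1. The six-membered ring of `O=C1C=CC(=O)[C:7](Br)=[CH:4]1` holds two carbonyl groups, with bromine on C7 and hydrogen on C4. Two bonds form: C6-C4 and C1-C7. C4-C7 drops to a single bond. C6-C5 drops to a single bond, C2-C1 drops to a single bond, and C5-C2 rises to a double bond. The transition state is endo.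

The saddle point and the minima on both sides were optimised at B3LYP-D3(BJ)/def2-SVP, and every other level here is a single point on those geometries. How high is the barrier at that level? By how much does the number differ at the other levels, and what does the reaction energy do? The setting, unless another is named: electronic energy, B3LYP-D3(BJ)/def2-SVP, the gas phase, with a barrier measured from the separated molecules.

The shifts come first, beginning with the dispersion term. In the calculation, at B3LYP-D3(BJ)/def2-SVP, in electronic energy, the D3(BJ) dispersion term lowers the barrier, counted from the separated molecules, by 13.3 kcal/mol. With the functional kept and the basis set changed, from B3LYP-D3(BJ)/def2-SVP to B3LYP-D3(BJ)/def2-TZVP//B3LYP-D3(BJ)/def2-SVP the barrier, counted from the separated molecules, rises by 4.2 kcal/mol; both barriers are in electronic energy in the gas phase. The remaining three levels differ from the geometry's own in both functional and basis set. For the first of these, from B3LYP-D3(BJ)/def2-SVP to M06-2X/6-31G(d)//B3LYP-D3(BJ)/def2-SVP the barrier, counted from the separated molecules, moves by 0.4 kcal/mol: the two values count as about the same; both barriers are in electronic energy in the gas phase. For the second, from B3LYP-D3(BJ)/def2-SVP to PBE0-D3(BJ)/def2-TZVP//B3LYP-D3(BJ)/def2-SVP the barrier, counted from the separated molecules, moves by 0.5 kcal/mol: the two values count as about the same; both barriers are in electronic energy in the gas phase. For the third, from B3LYP-D3(BJ)/def2-SVP to ωB97M-V/def2-TZVP//B3LYP-D3(BJ)/def2-SVP the barrier, counted from the separated molecules, rises by 1.9 kcal/mol; both barriers are in electronic energy in the gas phase.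

What, then, are the barriers themselves, level by level? The computed values run in the same order: on the geometries optimised at B3LYP-D3(BJ)/def2-SVP, the saddle point's and those of the minima on both sides, the barrier in electronic energy above the separated molecules in the gas phase comes to 14.6 kcal/mol at B3LYP-D3(BJ)/def2-SVP, 27.9 kcal/mol at B3LYP/def2-SVP, 18.8 kcal/mol at B3LYP-D3(BJ)/def2-TZVP, 14.2 kcal/mol at M06-2X/6-31G(d), 14.1 kcal/mol at PBE0-D3(BJ)/def2-TZVP and 16.5 kcal/mol at ωB97M-V/def2-TZVP.

Now the reaction energies, again in that order of levels, beginning with the geometry's own. Between the two starting molecules and the product, the calculation has a -6.8 kcal/mol reaction energy at B3LYP-D3(BJ)/def2-SVP in the gas phase, in electronic energy, between the separate, relaxed molecules of the two sides. With the dispersion term removed, the step shows a 6.1 kcal/mol reaction energy at B3LYP/def2-SVP//B3LYP-D3(BJ)/def2-SVP in the gas phase, in electronic energy, between the separate, relaxed molecules of the two sides. The change of basis set brings a -2.1 kcal/mol reaction energy at B3LYP-D3(BJ)/def2-TZVP//B3LYP-D3(BJ)/def2-SVP in the gas phase, in electronic energy, between the separate, relaxed molecules of the two sides. Of the remaining three levels, the first gives a -12.3 kcal/mol reaction energy at M06-2X/6-31G(d)//B3LYP-D3(BJ)/def2-SVP in the gas phase, in electronic energy, between the separate, relaxed molecules of the two sides. The second gives a -10.8 kcal/mol reaction energy at PBE0-D3(BJ)/def2-TZVP//B3LYP-D3(BJ)/def2-SVP in the gas phase, in electronic energy, between the separate, relaxed molecules of the two sides. The third gives a -12.4 kcal/mol reaction energy at ωB97M-V/def2-TZVP//B3LYP-D3(BJ)/def2-SVP in the gas phase, in electronic energy, between the separate, relaxed molecules of the two sides.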